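`Fc1ccccc1[C:4]#[N+:8][O-:7].O=C[C:9](Cl)=[CH2:6]`

C4-C9 and O7-C6 are the two bonds you have to make in `Fc1ccccc1[C:4]#[N+:8][O-:7].O=C[C:9](Cl)=[CH2:6]>>O=C[C@:9]1(Cl)[C:4](c2ccccc2F)=[N:8][O:7][CH2:6]1`. What gives way? Nothing breaks outright as drawn: C4-N8 drops to a double bond, and C9-C6 drops to a single bond.

Take the left-hand molecule, `[O-:7][N+:8]#[C:4]c1ccccc1F`. C4 carries the fluorophenyl group, with the fluorine on the ring carbon next to the one attached to C4. From C4 a triple bond runs to N8, which bears a formal plus, and N8 holds O7, which bears a formal minus. So you have a chain of three atoms, C4, N8 and O7, with a carbon at one end and an oxygen at the other.

Now the right-hand molecule, `[CH2:6]=[C:9](Cl)C=O`. C9 carries a chlorine and a formyl group, and its double bond runs to C6, a methylene end. Which end meets which? Read it off the product, `O=C[C@@:9]1(Cl)[CH2:6][O:7][N:8]=[C:4]1c1ccccc1F`: O7 is bonded to the methylene carbon C6, and C4 is bonded to C9, the carbon with the chlorine and the formyl group. The chain of three and the pair of two close a five-membered ring, running C9, C4, N8, O7, C6.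

Where have the formal charges gone? The product carries none as drawn, and O7-N8 stands as a single bond on both sides. C4 keeps its fluorophenyl group and has a double bond to N8. C9 holds four single bonds, to the chlorine, the formyl carbon, C4 and C6, and it is a stereocentre in the product.

What does the calculation find for the path? One saddle point joins the two sides, with both new bonds forming in the same step: the reacting atoms form a ring of five atoms there, and the formyl group's C=O lies s-trans to the reacting C9-C6 double bond. How high is that saddle point?

Energies are electronic, at B3LYP-D3(BJ)/def2-SVP; the barrier is counted from the complex of the two partners; each number in a solvent rests on single points at the gas-phase geometries and is set against the gas phase; 0.5 kcal/mol or less counts as about the same. For this step the calculation gives a barrier of 15.3 kcal/mol in the gas phase. Acetonitrile lowers the barrier by 0.1 kcal/mol in the conductor-like model and lowers it by 0.1 kcal/mol in SMD: both count as about the same as in the gas phase. Toluene lowers the barrier by 0.1 kcal/mol in the conductor-like model and raises it by 0.2 kcal/mol in SMD: both count as about the same as in the gas phase. Between the two solvents in the conductor-like model the barrier differs by 0.0 kcal/mol, which counts as about the same. Charges are IAO charges. The labelled atoms are C4, N8 and O7 of the chain of three and C9 and C6 of the carbon-carbon double bond; at them C4-C9 and O7-C6 form, C4-N8 drops to a double bond and C9-C6 drops to a single bond. At the transition state the labelled atoms bear 0.14 e less charge, signs aside, than at the reactant end of the path. In every 100 steps computed alike whose labelled atoms bear over 0.10 e less charge, signs aside, at the transition state, acetonitrile in the conductor-like model lowers the barrier in 31, raises it in 33 and leaves it about the same in 36: this step belongs to the 36 with about the same barrier; in SMD acetonitrile leaves this step's barrier about the same.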